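I start from the bonds in `O=C(C(F)(F)F)/[CH:6]=[S+:7]/[O-:8].c1cncc(C[C:5]#[CH:9])c1>>O=C(C(F)(F)F)[C@@H:6]1[S:7][O:8][CH:9]=[C:5]1Cc1cccnc1`. C6-C5 forms. O8-C9 forms. C6-S7 drops to a single bond. C5-C9 starts as a triple bond and ends as a double bond in the ring. S7 and O8 stay joined. The step drawn here, read from left to right, is a 1,3-dipolar cycloaddition of a sulfine (a thiocarbonyl oxide) to an alkyne. This sulfine has two forms, and this step starts from the one with the larger group on carbon across from the oxygen; its barrier and reaction energy count from that form alone. Partner A is `O=C(/[CH:6]=[S+:7]/[O-:8])C(F)(F)F`, which bears C6, S7 and O8, and partner B is `[CH:9]#[C:5]Cc1cccnc1`, which bears C5 and C9.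

Now I check what sits on the reacting atoms. C6 carries one hydrogen and the carbonyl group with its trifluoromethyl group. C5 carries the methylene link to the pyridine ring. C9 carries one hydrogen. I count the drawn product ring: C6, S7, O8, C9, C5. That makes five atoms. So the chain C6, S7, O8 is closed by the two alkyne carbons.

Three questions stand open. How far apart are the closing atoms at the transition state? Does one new bond come further than the other? What does the climb cost?

I go to the transition state. The optimised structure has C6-C5 at 2.29 Å and O8-C9 at 2.04 Å at the transition state. I set beside that the finished ring, with C6-C5 at 1.52 Å at the product end of the path and O8-C9 at 1.35 Å.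

Next I ask how far each new bond has come. By bond order is meant the Wiberg bond order in the IAO basis, at B3LYP-D3(BJ)/def2-SVP. C6-C5 has made 31% of its change in bond order at the transition state, and O8-C9 has made 33% of its change in bond order. O8-C9 and C6-C5 are about equally far along at the transition state. The two drawn multiple bonds show a C6-S7 bond order of 1.28 at the transition state and a C5-C9 bond order of 2.44. Where does this point lie between the two ends? The transition state is early. Is there any pause on the way? The path has a single stage.

Now I turn to energies. Unless something else is named, an energy here is an electronic energy with zero-point energy at PBE0-D3(BJ)/def2-TZVP on geometries from B3LYP-D3(BJ)/def2-SVP in the gas phase and a barrier is counted from the complex of the two partners. Which pairing of frontier orbitals lies closer? The gap from the HOMO of partner B to the LUMO of partner A at B3LYP-D3(BJ)/def2-SVP, 2.8 eV, is smaller than the gap from the HOMO of partner A to the LUMO of partner B at B3LYP-D3(BJ)/def2-SVP, 7.3 eV. What does it take to bend each partner into shape? The electronic distortion energy of partner B at B3LYP-D3(BJ)/def2-SVP in the gas phase, 11.4 kcal/mol, is smaller than that of partner A, 13.9 kcal/mol. Once bent, the two partners meet with an electronic interaction energy of -17.0 kcal/mol between the two distorted partners at the transition state at B3LYP-D3(BJ)/def2-SVP in the gas phase.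

How high is the climb, then? The calculation gives a barrier that comes to 24.2 kcal/mol in electronic energy with zero-point energy above the complex of the two partners at PBE0-D3(BJ)/def2-TZVP//B3LYP-D3(BJ)/def2-SVP in the gas phase. Where does the step end? I close the step with a -43.8 kcal/mol reaction energy in electronic energy with zero-point energy between the minima at the two ends of the path at PBE0-D3(BJ)/def2-TZVP//B3LYP-D3(BJ)/def2-SVP in the gas phase.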